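`CC[C:9]#[N+:1][O-:7].CS[CH:5]=[CH2:2]>>CC[C:9]1=[N:1][O:7][CH2:2][C@@H:5]1SC`

`N#C[C:9]#[N+:1][O-:7].CS[CH:5]=[CH2:2]>>CS[C@@H:5]1[C:9](C#N)=[N:1][O:7][CH2:2]1`

As drawn, from left to right, either reaction is a 1,3-dipolar cycloaddition of a nitrile oxide to an alkene.

Both reactions use the same alkene, methyl vinyl sulfide, whose methylthio group sits on C5 and whose C2 is the bare methylene end. Both also use a nitrile oxide, and its reacting part is the chain C9, N1, O7. Two new bonds form in the same step: C9-C5 forms and O7-C2 forms. No bond breaks outright as drawn: C9-N1 drops from a triple to a double bond, and C5-C2 drops to a single bond. The one thing changed is the group on C9, an atom that takes one of the new bonds. The ethyl member carries an ethyl group there, and the cyano member carries a cyano group. Each product is an isoxazoline, a five-membered ring of C9, N1, O7, C2 and C5, with the varied group on C9 and the methylthio group on the neighbouring C5.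

The kind of energy and the medium stay the same throughout: electronic energy, in the gas phase; for either member a barrier is the height above the separated molecules; a gap is called only where it is larger than 1.0 kcal/mol; the geometries come from B3LYP-D3(BJ)/def2-SVP for both levels. For the ethyl member the barrier at B3LYP-D3(BJ)/def2-SVP is 11.1 kcal/mol, for the cyano member it is 10.5 kcal/mol; the gap, 0.6 kcal/mol, is too close to call. The ethyl member comes to a barrier of 14.4 kcal/mol at B3LYP-D3(BJ)/def2-TZVP, the cyano member to one of 12.3 kcal/mol; between the two lies a gap of 2.1 kcal/mol, the cyano member being the lower. Set against B3LYP-D3(BJ)/def2-SVP, B3LYP-D3(BJ)/def2-TZVP moves the ethyl member's barrier by +3.3 kcal/mol and the cyano member's by +1.8 kcal/mol; the gap, the cyano member's barrier less the ethyl member's, goes from -0.6 kcal/mol to -2.1 kcal/mol: a move of 1.5 kcal/mol. With 781 pairs of 884 reactions of this class counted, the median size of a barrier's move is 2.8 kcal/mol, that of a gap's move 0.3 kcal/mol; 0.7 kcal/mol or less holds for eight of ten gaps; 445 of the pairs have a gap that is called at B3LYP-D3(BJ)/def2-SVP: at B3LYP-D3(BJ)/def2-TZVP the order is kept in 378 of these, turned round in none and too close to call in 67; this pair is one of those counted. If a further pair of this class is in question, the gap at B3LYP-D3(BJ)/def2-TZVP is estimated as the gap at B3LYP-D3(BJ)/def2-SVP, plus or minus 0.7 kcal/mol in eight cases of ten; against a gap's 0.3 kcal/mol, a barrier's own median move is 2.8 kcal/mol: twice as much or more; these numbers are on the change of level alone, not on how true either level is. Here the gap moves by 1.5 kcal/mol and so lies beyond the 0.7 kcal/mol that eight of ten keep; too close to call at B3LYP-D3(BJ)/def2-SVP, the pair's order is called at B3LYP-D3(BJ)/def2-TZVP: the cyano member has the lower barrier.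

How often such an estimate holds was counted on some computed cases of the class; for further cases it may hold less often.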